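`O=[S@@:9]1[CH2:7][CH:6]=[CH:1][CH2:2][O:5]1>>O=[S:9]=[O:5].[CH2:7]=[CH:6][CH:1]=[CH2:2]`

`O=[S@:9]1[CH2:7][C:6](c2c(F)c(F)c(F)c(F)c2F)=[CH:1][CH2:2][O:5]1>>O=[S:9]=[O:5].Fc1c(F)c(F)c([C:6](=[CH2:7])[CH:1]=[CH2:2])c(F)c1F`

One class holds both reactions shown: taken from left to right as drawn, either one is a retro-hetero-Diels-Alder loss of sulfur dioxide from a sultine to a diene.

The single change between the two structures is on C6: the hydrogen member has a hydrogen atom there, and the pentafluorophenyl member has a pentafluorophenyl group, joined to C6 through one of its ring carbons. The left-hand side of each reaction holds one molecule, a sultine with a ring of six atoms that runs S9, C7, C6, C1, C2, O5 and back to S9. S9 also carries an unlabelled oxygen by a double bond, and the double bond of the carbon chain lies between C6 and C1. The right-hand side of each reaction holds two molecules: sulfur dioxide, made up of S9, O5 and the unlabelled oxygen, and an open diene with the carbon chain C7, C6, C1, C2. Two bonds break: C7-S9 and C2-O5. With these gone, the ring is open. C7-C6 rises to a double bond, C1-C2 rises to a double bond, and O5-S9 rises to a double bond. C6-C1 drops to a single bond. The changed group therefore stands on an atom whose bonds change, on each side: in the sultine on the ring carbon C6, next to C7, which carries one of the breaking bonds; in the diene on C6, an inner carbon of the chain.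

Structures are not part of the comparison: reactants and products are those optimised at B3LYP-D3(BJ)/def2-SVP for both levels; right-hand side less left-hand side, taken between the separate, relaxed molecules of the two sides: that is either member's reaction energy; lower means further towards the negative; at 1.0 kcal/mol or less apart, two reaction energies are too close to call; only the level changes; the reaction energies stay electronic and in the gas phase.

At B3LYP/def2-SVP the hydrogen member shows a reaction energy of 8.2 kcal/mol, the pentafluorophenyl member one of 10.1 kcal/mol: the hydrogen member is lower in reaction energy by 1.9 kcal/mol.

The hydrogen member's reaction energy at B3LYP-D3(BJ)/def2-SVP amounts to 14.4 kcal/mol, the pentafluorophenyl member's to 16.1 kcal/mol: a difference of 1.7 kcal/mol, and the hydrogen member lies lower.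

Run the pentafluorophenyl member's reaction forwards and the hydrogen member's backwards, on paper: the energy of that exchange is the pentafluorophenyl member's reaction energy less the hydrogen member's.

As the level changes, the hydrogen member's reaction energy shifts by +6.2 kcal/mol, the pentafluorophenyl member's by +6.0 kcal/mol; with its sign, the difference is +1.9 kcal/mol before and +1.7 kcal/mol after the change, 0.2 kcal/mol apart.

For this class the count runs over 240 pairs, which draw on 221 reactions: 0.2 kcal/mol is the median size of a difference's change, 7.8 kcal/mol that of a reaction energy's shift; in eight pairs out of ten the change is 0.8 kcal/mol or less; a lower member can be named at B3LYP/def2-SVP in 129 pairs: at B3LYP-D3(BJ)/def2-SVP the same member is lower in 121, the other in none, and the call is too close in 8; that count includes this pair.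

For a pair of the class that was not counted, take the difference at B3LYP-D3(BJ)/def2-SVP to be its value at B3LYP/def2-SVP: within 0.8 kcal/mol of that value eight times out of ten; of the 129 ranked pairs the ranking survives in 121; for a single reaction energy the median shift is 7.8 kcal/mol, two times the difference's 0.2 kcal/mol or more; whether either level is right in itself, these counts do not say.

The rule, applied to this pair, misses by 0.2 kcal/mol, within the 0.8 kcal/mol allowed; the hydrogen member stays the lower member, at B3LYP/def2-SVP and at B3LYP-D3(BJ)/def2-SVP.

How often such an estimate holds was counted on some computed cases of the class; for further cases it may hold less often.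

A basis as small as def2-SVP describes oxidised sulfur poorly. B3LYP-D3(BJ)/def2-SVP puts the reaction energies too high: on the same geometries ωB97M-V/def2-TZVP gives +8.8 kcal/mol for the hydrogen member and +9.3 kcal/mol for the pentafluorophenyl member. By those values the two reaction energies are too close to rank.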